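Notes on one step, structures first: `C1(C(=O)C(C(O)=C(C1=O)[C@H]1[C@@H:6]([C@@H](C2=C(C(C)(C)C(C(C)(C2=O)C)=O)O1)CC(C)C)C(C)C)(C)C)(C)C.c12ccccc2C(=O)[N:3]([O:9])C1=O>>C1(O)=C(C(=O)C(C)(C(C1(C)C)=O)C)[C@H]1[C:6](C(C)C)[C@@H](C2=C(O1)C(C(C(C)(C2=O)C)=O)(C)C)CC(C)C.O=C1c2ccccc2C(=O)[N:3]1[OH:9]`.

The forecaster pictured O9 as an oxygen-centred radical that would take H6 from C6. The forecaster was given the drawings, the changing bonds, the method and the questions, but no number. To the forecaster, C6 was a tertiary, unactivated ring carbon. The radical left at C6 would have no pi system to delocalise into. The forecaster reasoned that the new oxygen-hydrogen bond would be rather weak for a hydroxyl group, because the oxyl radical would be stabilised and its nitrogen lone pair tied up by two carbonyl groups, though the second reason is mistaken, as tying up that lone pair lessens the radical's stabilisation and strengthens the bond. The tertiary carbon-hydrogen bond should be stronger, so the step should be uphill.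

For the barrier, the electrophilic oxyl should gain some polar stabilisation at the transition state through partial charge transfer from the carbon-hydrogen bond. The forecaster argued that the groups around C6 would hinder a near-linear approach of O9. The forecaster reasoned that contacts with the enol hydroxyl group would stabilise the bound partners and add to the apparent barrier. The forecaster guessed a value for the barrier from these points.

For the lengths, because the step would be uphill, the hydrogen should have moved appreciably toward oxygen at the saddle point. The forecaster expected C6-H6 to be stretched and H6-O9 to be not far from a strongly forming bond.

Now the calculation. In kind, the step is a hydrogen atom transfer to the phthalimide N-oxyl radical. The origin of both geometries and energies is OrbMol v2, which is a neural network potential. The potential mimics ωB97M-V/def2-TZVPD. A small network trained on related steps at the potential's target DFT level corrected each electronic energy. Barriers are counted from the two partners' complex, in gas-phase electronic energy.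

For the step as drawn, the calculation returns a barrier that comes to 24.5 kcal/mol. The blind forecast of 19.0 kcal/mol for the barrier proved 5.5 kcal/mol too low. Next comes a reaction energy of 14.6 kcal/mol between the minima at either end, the products staying together as one complex. The barrier starts from one conformer and arrangement of the partners, and a lower one may exist.

Around O9 the geometry shows N3-O9 at 1.25 Å at the path's reactant end, N3-O9 at 1.33 Å at the saddle and N3-O9 at 1.36 Å at the product end.

For the carbon-hydrogen bond that breaks, the optimised structures have C6-H6 at 1.10 Å in the path's first minimum and C6-H6 at 1.33 Å at the saddle. The guess of 1.33 Å for C6-H6 turned out right to the printed digit.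

The forming bond on the oxygen side comes with H6-O9 measuring 0.99 Å in the path's last minimum and H6-O9 at 1.27 Å in the transition structure. The guess of 1.20 Å for H6-O9 ended up 0.07 Å too short. The electronic energies contain no zero-point energy, while a hydrogen moves in this step. Not drawn is a hydrogen bond at all three points, from a hydroxyl hydrogen that stays on its atom to a carbonyl oxygen (two bonds from N3).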